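`CC(C)(C)[C@H:6](C)[c:4]1[n:8][o:3][c:9](=O)[o:2]1`

Let us begin with what is drawn. The ring has five members. Around it run C4, N8, O3, C9 and O2: N8 is bonded to C4 and O3, O2 links C4 to C9, and C9 also carries a carbonyl oxygen outside the ring. C4 holds the side chain through C6, and C6 bears a methyl group, a tert-butyl group and one hydrogen.

The whole change reads `CC(C)(C)[C@H:6](C)[c:4]1[n:8][o:3][c:9](=O)[o:2]1>>CC(C)(C)[C@H:6](C)[N:8]=[C:4]=[O:2].O=[C:9]=[O:3]`.

The step drawn here, read from left to right, is a loss of carbon dioxide from a dioxazolone to an isocyanate (the Lossen type).

We can list the bond changes from the drawing alone. C6-N8 forms, while C6-C4, N8-O3 and C9-O2 break. C4-O2 gains double-bond character in the new chain end, and O3-C9 gains double-bond character in the departing fragment.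

How high is the saddle point on this path? And what number do we quote for it as we move from one kind of energy to the next?

We start with the convention: barriers are counted from the reactant at its lowest located minimum; unless something else is named they are given in electronic energy, in the gas phase, at ωB97M-V/def2-TZVP//B3LYP-D3(BJ)/def2-SVP. The calculation gives a barrier in electronic energy above the reactant at its lowest located minimum at ωB97M-V/def2-TZVP//B3LYP-D3(BJ)/def2-SVP in the gas phase that comes to 40.7 kcal/mol.

Zero-point energy is the vibrational energy that a molecule keeps even at absolute zero. With that term included, we have a barrier in electronic energy with zero-point energy above the reactant at its lowest located minimum at ωB97M-V/def2-TZVP//B3LYP-D3(BJ)/def2-SVP in the gas phase that comes to 37.5 kcal/mol.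

Next on the board is enthalpy, where we write a barrier in enthalpy above the reactant at its lowest located minimum at ωB97M-V/def2-TZVP//B3LYP-D3(BJ)/def2-SVP in the gas phase that comes to 38.2 kcal/mol.

Now we turn to free energy, and the saddle point stands at a barrier in free energy (harmonic, 1 atm) above the reactant at its lowest located minimum at ωB97M-V/def2-TZVP//B3LYP-D3(BJ)/def2-SVP in the gas phase that comes to 36.9 kcal/mol. Read as a shift, going from electronic energy to free energy (harmonic, 1 atm) at B3LYP-D3(BJ)/def2-SVP in the gas phase lowers the barrier, counted from the reactant at its lowest located minimum, by 3.8 kcal/mol.

What about the treatment of the low modes? Here we find a barrier in free energy (low modes after Grimme, 1 atm) above the reactant at its lowest located minimum at ωB97M-V/def2-TZVP//B3LYP-D3(BJ)/def2-SVP in the gas phase that comes to 36.9 kcal/mol.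

And the standard state? The harmonic treatment at the other standard state gives a barrier in free energy (harmonic, 1 M) above the reactant at its lowest located minimum at ωB97M-V/def2-TZVP//B3LYP-D3(BJ)/def2-SVP in the gas phase that comes to 36.9 kcal/mol. With both choices made at once, we write down a barrier in free energy (low modes after Grimme, 1 M) above the reactant at its lowest located minimum at ωB97M-V/def2-TZVP//B3LYP-D3(BJ)/def2-SVP in the gas phase that comes to 36.9 kcal/mol.

Where does the step lead? The path ends with a reaction energy of -40.9 kcal/mol in electronic energy between the minima at the two ends of the path at ωB97M-V/def2-TZVP//B3LYP-D3(BJ)/def2-SVP in the gas phase. It also carries a reaction energy of -45.9 kcal/mol in electronic energy between the minima at the two ends of the path at B3LYP-D3(BJ)/def2-SVP in the gas phase.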